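The bonds to be made and broken are named by the labels in this reaction: `Clc1cccc([C:1](/[CH:7]=[CH:4]\[CH:5]=[CH2:9])=[CH2:6])c1>>Clc1cccc([C:1]2=[CH:7][CH:4]=[CH:5][CH2:9][CH2:6]2)c1`. As drawn, from left to right, this step is a 6 pi electrocyclic ring closure.

C9-C6 is the one bond to make, a new carbon-carbon sigma bond between the two terminal methylene carbons of the chain. No bond breaks outright. The other five bonds that change all lie along the same six carbons, and each of them changes its order.

The reactant is an open-chain triene with six carbons in a row, running C6, C1, C7, C4, C5, C9. Its three double bonds are C1-C6, C4-C7 and C9-C5, and the two links between them, C7-C1 and C5-C4, are drawn single. The middle double bond, C4-C7, is drawn cis, with C1 and C5 on the same side of it.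

C6 and C9 each carry two hydrogens and no other group. C7, C4 and C5 each carry one hydrogen. C1 carries no hydrogen: it holds the aryl group, a benzene ring with a chlorine meta to the point of attachment. The aryl ring and its chlorine keep all their bonds as drawn.

On the way to the product, C1-C6, C4-C7 and C9-C5 each drop to a single bond, while C7-C1 and C5-C4 each rise to a double bond. What is new in the product is a ring of six carbons holding two double bonds in a row, with the aryl group on one of the doubly bonded ring carbons and two neighbouring methylene groups closing the ring.

Electronic energies in the gas phase, barriers from the reactant at its lowest located minimum; both levels on geometries from B3LYP-D3(BJ)/def2-SVP. From M06-2X/def2-TZVP to ωB97M-V/def2-TZVP this step's barrier goes from 26.8 kcal/mol to 27.1 kcal/mol: by +0.3 kcal/mol. Of its class 171 steps are computed alike: for them that move has a median of -0.4 kcal/mol, and eight of ten lie between -1.0 kcal/mol and +0.2 kcal/mol: this step lies over the upper end of that span. The class's median move, -0.4 kcal/mol, is small: what counts on a next step of this class computed alike is the allowance: the barrier at M06-2X/def2-TZVP with the median added came within 0.6 kcal/mol of the barrier at ωB97M-V/def2-TZVP in eight of ten or more of these steps. For this step the sum is 26.4 kcal/mol and the barrier at ωB97M-V/def2-TZVP 27.1 kcal/mol: 0.7 kcal/mol apart, outside the allowance.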